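`CN(C)C(=O)[CH2:5][N+:6]#[C-:3]`

Let us start with the bonds. C5-C3 forms and C5-N6 breaks, and that is the whole list for this step. Write the reactant with its labels, `CN(C)C(=O)[CH2:5][N+:6]#[C-:3]`, and look at where the methylene carbon C5 is attached. On one side it holds the carbonyl carbon of the dimethylamide group. On the other side it holds N6, the positively charged middle atom of the isocyano group, and C3 is the terminal carbon with the negative formal charge. Now write the product, `CN(C)C(=O)[CH2:5][C:3]#[N:6]`. What is different? C5 is attached to C3, N6 is the terminal atom, and the formal charges are gone. The triple bond between C3 and N6 is drawn on both sides, and the dimethylamide group is drawn the same on both sides. So you have one molecule in, one molecule out, and a methylene carbon that hands itself from one end of a two-atom unit to the other end.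

Where do the geometries come from? The saddle point and the minima on both sides of it were optimised at B3LYP-D3(BJ)/def2-SVP in the gas phase, and every other level you will meet today is a single point on those structures.

That leaves you with questions to carry along. How high is the barrier for this step? And how far does the number differ when the level is exchanged while the structures stay as they are?

Before any energy, a convention for you to note: energies are given in electronic energy at B3LYP-D3(BJ)/def2-SVP in the gas phase, unless something else is named, and a barrier is counted from the reactant at its lowest located minimum.

Take the change of basis set as your opening move: going from B3LYP-D3(BJ)/def2-SVP to B3LYP-D3(BJ)/def2-TZVP//B3LYP-D3(BJ)/def2-SVP, in electronic energy in the gas phase, lowers the barrier, counted from the reactant at its lowest located minimum, by 3.1 kcal/mol. Then go back to the starting level and exchange the other part of its name: going from B3LYP-D3(BJ)/def2-SVP to ωB97X-D/def2-SVP//B3LYP-D3(BJ)/def2-SVP, in electronic energy in the gas phase, raises the barrier, counted from the reactant at its lowest located minimum, by 1.1 kcal/mol.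

Now you can put the barriers themselves side by side, in that order of levels: keeping the structures of the saddle point and of the minima on both sides as B3LYP-D3(BJ)/def2-SVP gave them, the barrier in electronic energy above the reactant at its lowest located minimum in the gas phase is 43.2 kcal/mol at B3LYP-D3(BJ)/def2-SVP, 40.1 kcal/mol at B3LYP-D3(BJ)/def2-TZVP and 44.3 kcal/mol at ωB97X-D/def2-SVP.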